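Look at what sits on the sulfur in this reaction, `CC(C)C[S@:1]([CH2:4][CH:3]=[CH2:8])=[O:5]>>CC(C)C[S:1][O:5][CH2:8][CH:3]=[CH2:4]`: S1 carries an isobutyl group, a doubly bonded oxygen, O5, and an allyl chain attached through its methylene carbon C4. The step drawn here, read from left to right, is a [2,3]-sigmatropic rearrangement of an allylic sulfoxide or selenoxide (the Mislow-Evans type). What does the allyl chain hold? Read it outward from S1: C4 is a methylene, C3 is a carbon bearing one hydrogen, and C8 is the terminal methylene, joined to C3 by the double bond. What about the branched group on S1? None of its bonds stands among the changes, and it stays on sulfur from left to right. S1 is also drawn with a defined configuration, with three different groups around it; the product is drawn with no stereo mark on sulfur. Which bonds change, then? Start at the oxygen. A new bond closes between O5 and C8, the terminal carbon of the allyl chain. At the other end of that chain, C4-S1 breaks. Inside the chain, C8-C3 drops to a single bond and C3-C4 rises to a double bond. S1-O5 drops to a single bond, and the two atoms remain bonded. And the reacting atoms? At the saddle point S1, O5, C8, C3 and C4 form a ring of five atoms. What is new in the product, `[CH2:4]=[CH:3][CH2:8][O:5][S:1]CC(C)C`? It has a sulfur-oxygen-carbon link in an open chain: S1 now bears the isobutyl group and O5, the allyl chain is attached to O5 through C8, and C4 is the bare methylene end. In this class one molecule passes through the saddle point; level, geometries and harmonic frequencies: B3LYP-D3(BJ)/def2-SVP, gas phase; both barriers count from the reactant at its lowest located minimum. Vibrations keep half a quantum each even at absolute zero: the zero-point energy; its change on the way to the saddle point goes into the barrier. A correction of -0.6 kcal/mol leads from 13.0 kcal/mol in electronic energy to 12.4 kcal/mol with zero-point energy. In the 114 reactions counted for this class the median correction is -0.7 kcal/mol, four in five from -1.0 kcal/mol to -0.5 kcal/mol. What to try on a further reaction of the class: take off 0.7 kcal/mol, allow a margin of 0.3 kcal/mol; at least four cases in five stayed inside that. Here: 12.3 kcal/mol with the median correction, 12.4 kcal/mol by the calculation: 0.1 kcal/mol apart, inside the margin.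

How often such an estimate holds was counted on some computed cases of the class; for further cases it may hold less often.

This step's electronic barrier is better taken from ωB97M-V/def2-TZVP, which on the same geometries gives 25.4 kcal/mol.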